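The forecaster could see the two drawn molecules, the list of bonds that change, and the kind of quantity asked for; it could see no energy, no length and no bond order from the calculation. The whole transformation is `Fc1ccc([C:8]#[N+:9][O-:7])cc1.CS[CH:1]=[CH2:2]>>CS[C@@H:1]1[C:8](c2ccc(F)cc2)=[N:9][O:7][CH2:2]1`. As for the names used below, partner A is `[O-:7][N+:9]#[C:8]c1ccc(F)cc1`, which bears O7, C8 and N9, and partner B is `[CH2:2]=[CH:1]SC`, which bears C1 and C2. In partner A the three labelled atoms stand in a row, with a formal negative charge on O7, a formal positive charge on N9, and the fluorinated aryl ring attached to C8. In partner B the methylthio group sits on C1, while C2 is a methylene end. C8-C1 forms and O7-C2 forms, so a five-membered ring closes in the product `CS[C@H]1CON=C1c1ccc(F)cc1`, with the methylthio group on the ring carbon next to the one that carries the aryl group.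

From these structures the forecaster reasoned toward a barrier. It thought that the cost of bringing two molecules together would make up the main part of the free-energy barrier, with an electronic part added to it. The forecaster judged the methylthio group to be a donor that would push up the filled orbital of the alkene. It reasoned that the aryl group would bring down the empty orbital of the three-atom partner, and that the fluorine would change little. A barrier toward the easy end for this kind of addition was therefore expected.

On geometry, the forecaster pictured an uneven closing of the ring. The carbon-carbon contact was expected to be the tighter one at the saddle point, and the carbon-oxygen contact was expected to be the longer. The forecaster argued that both partial bonds would still be long against their final single bonds, so it expected a transition state lying early on the way to an exergonic product.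

Geometry is the natural place to begin with the computed results. At the saddle point the reacting atoms form a ring of five atoms, and the optimised structure has C8-C1 at 2.19 Å at the transition state. The forecast of 2.20 Å for C8-C1 was 0.01 Å too long, which counts as a hit. The other closing contact is O7-C2 at 2.20 Å. On this second distance, the forecast of 2.40 Å for O7-C2 was 0.20 Å too long. For reference, the finished ring has C8-C1 at 1.52 Å at the product end of the path and O7-C2 at 1.44 Å.

How far the bonding has come is a separate question from the distances, and it needs a definition: the bond orders are of Wiberg's kind, in the IAO basis, at B3LYP-D3(BJ)/def2-SVP. By that measure, C8-C1 stands at 32% of its change in bond order at the transition state, and O7-C2 stands at 30% of its change in bond order. The calculation also returns a synchronicity of 0.97 at the transition state, and the path has a single stage. Regarding the position of the saddle point along the path, the blind forecast that the transition state would be early holds: this is an early transition state.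

The energies remain, and their convention comes before them: barriers are counted from the separated molecules; unless something else is named they are given in free energy (harmonic, 1 M), in the gas phase, at ωB97M-V/def2-TZVP//B3LYP-D3(BJ)/def2-SVP. Splitting the electronic barrier into the contributions of the two partners, the 22.4 kcal/mol of electronic energy to distort partner A, the 6.0 kcal/mol of electronic energy to distort partner B and the electronic interaction energy of -17.5 kcal/mol between them add up to the barrier of 10.9 kcal/mol in electronic energy above the separated molecules at B3LYP-D3(BJ)/def2-SVP in the gas phase. The ring closure itself carries a reaction energy in free energy (harmonic, 1 M) between the separate, relaxed molecules of the two sides at ωB97M-V/def2-TZVP//B3LYP-D3(BJ)/def2-SVP in the gas phase that comes to -34.0 kcal/mol. The quantity that was asked for is a barrier in free energy (harmonic, 1 M) above the separated molecules at ωB97M-V/def2-TZVP//B3LYP-D3(BJ)/def2-SVP in the gas phase that comes to 27.0 kcal/mol. The blind forecast of 20.0 kcal/mol for the barrier in free energy (harmonic, 1 M) above the separated molecules at ωB97M-V/def2-TZVP//B3LYP-D3(BJ)/def2-SVP in the gas phase was 7.0 kcal/mol too low.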